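At the reactant end of the path, before any bond has started to change, the molecules are those on the left of this scheme: `C[C:3](C)=[O+:6][O-:4].N#Cc1cccc(C[OH:9])c1>>C[C:3](C)([O:6][OH:4])[O:9]Cc1cccc(C#N)c1`. The step drawn here, read from left to right, is a gas-phase addition of the O-H bond of a single water or alcohol molecule across a carbonyl oxide.

Coming to this as a synthetic chemist, I go through the left-hand side atom by atom and ask what sits on each reacting centre. The carbonyl oxide `C[C:3](C)=[O+:6][O-:4]` has a central carbon, C3, that carries two methyl groups and is joined by a double bond to O6. O6 carries the formal positive charge and is joined to the end oxygen, O4, which carries the formal negative charge. The alcohol `N#Cc1cccc(C[OH:9])c1` has its hydroxyl oxygen, O9, on a methylene carbon, and that methylene carbon sits on a six-membered benzene ring. A cyano group stands on the same ring, meta to the methylene group. H9 is the hydroxyl hydrogen, bonded to O9.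

Now to the bonds that must change to reach the right-hand side. The C3-O9 bond forms, joining the alcohol oxygen to the central carbon of the oxide. The O9-H9 bond breaks. The O4-H9 bond forms, placing the hydrogen on the end oxygen. That makes two bonds that form and one that breaks, all in the same step. As drawn, C3-O6 drops to a single bond, and the link between the two oxygens stays in place. O6 and O4 both end up with no formal charge.

The product `C[C:3](C)([O:6][OH:4])[O:9]Cc1cccc(C#N)c1` has four single bonds at C3: two to methyl groups, one to O6 and one to O9. Reading outward from C3, one arm runs through O6 to O4 and ends at H9. The other arm runs through O9 to the methylene carbon and on to the ring with its cyano group. The two methyl groups stay on C3 from one side of the scheme to the other, and the methylene group stays on O9.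

At B3LYP-D3(BJ)/def2-SVP in the gas phase: electronic energies, counted from the complex of the two partners; a bond's progress is the share made of its change in Wiberg bond order between the path's two ends. This step's barrier is 13.4 kcal/mol and its reaction energy -19.6 kcal/mol. The saddle point in numbers: C3-O9 2.02 Å (bond order 0.33), O4-H9 1.34 Å (bond order 0.36) and O9-H9 1.13 Å (bond order 0.53). At the saddle point the three forming and breaking bonds have come 32% of their way on the mean; its class, 79 steps computed alike, has a median of 27%, with eight of ten from 20% to 32%: this step lies at the upper edge of that span, within a point of its end. These steps split at their median reaction energy, -31.0 kcal/mol: the more downhill half has its saddle points at a median of 23%, the other half at 29%: in this class the bonds have come less far at the saddle points of the more downhill steps; this step is of the less downhill half. Beside two other classes computed alike, from the most downhill on, each with its median reaction energy and the median of how far the bonds have come at its saddle points: a 1,3-dipolar cycloaddition of an azomethine imine to an alkene, 126 steps: -37.4 kcal/mol, 31%; this step's class, 79 steps: -31.0 kcal/mol, 27%; an addition of a carboxylic acid to a carbodiimide over a ring of six, giving the O-acylisourea, 47 steps: -5.9 kcal/mol, 48%. A next step of this step's class has 7 points to allow for around the class's median: eight of ten or more of its steps keep within that; less far the more downhill that next step is.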